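I start with what is drawn. The first partner is `O=c1o[cH:8][c:5](-c2ccccc2)[cH:3][cH:9]1`. Its ring holds six atoms, one of them oxygen. C8 sits on the ring oxygen. C9 sits next to the ring carbonyl. C5 carries the phenyl group, and C3 lies between C5 and C9. The second partner is `CS[C:7]#[CH:4]`. C7 carries the methylthio group, and C4 carries one hydrogen. I write the whole step down: `O=c1o[cH:8][c:5](-c2ccccc2)[cH:3][cH:9]1.CS[C:7]#[CH:4]>>CS[C:7]1=[CH:4][C@@H:9]2C(=O)O[C@H:8]1[C:5](c1ccccc1)=[CH:3]2`.

The step drawn here, read from left to right, is a Diels-Alder reaction of a 2-pyrone with an alkyne.

Two bonds form, C9-C4 and C8-C7. C5-C8 and C9-C3 drop to single bonds. C3-C5 rises to a double bond. C4-C7 is drawn double on the right-hand side. The ester group now bridges C8 and C9.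

Next I set down what a forecaster made of these structures. The forecaster reasoned that the sulfur lone pair would enrich C4 and leave C7 as the end that accepts electrons. It expected the carbonyl to pull density through C9, and so mistook C9 for the electrophilic end of the diene, which in this 2-pyrone is C8. It concluded that C9-C4 should change before C8-C7. The forecaster thought the ring would lose its delocalization on going to the bridged adduct. It argued that an alkyne would be a poorer partner than an alkene. On the same mistaken view of C9, it expected the polarized pairing to keep the barrier in check. The forecaster judged that one leading bond would put the transition state in a central position. It reasoned that no intermediate could intervene, so the path should run in one stage.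

Now I need my terms. Unless something else is named, an energy here is an electronic energy at B3LYP-D3(BJ)/def2-SVP in the gas phase, and a barrier is counted from the complex of the two partners. Bond orders are Wiberg bond orders in the IAO basis.

I watch C9-C4 and C8-C7. In the calculation, at 4% of the stretch of the path in which the bonds change the electronic energy at B3LYP-D3(BJ)/def2-SVP in the gas phase is 14.4 kcal/mol above the complex of the two partners, with C9-C4 at 2.60 Å (bond order 0.06), C8-C7 at 2.64 Å (0.06).

Where does the transition state lie? The transition state lies at 40% of the stretch of the path in which the bonds change. The blind forecast that the transition state would be central does not hold: judged by how far the bond changes have come at the transition state, 32% on average (under 40% early, over 60% late), the transition state is early; the per cent of the stretch says where it lies on the way, which is another measure.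

Do the two new bonds change together or one after the other? The blind forecast that C9-C4 would change before C8-C7 along the path does not hold: along the path C8-C7 and C9-C4 change together. At the transition state, C9-C4 and C8-C7 are about equally far along. C9-C4 is half changed at 53% of the stretch of the path in which the bonds change, and C8-C7 is half changed at 53% of that stretch.

I commit to the count of stages. The blind forecast that the path would run in one stage holds: the path has a single stage.

How high is the climb? The calculation gives a 26.1 kcal/mol barrier in electronic energy above the complex of the two partners at ωB97M-V/def2-TZVP//B3LYP-D3(BJ)/def2-SVP in the gas phase. Beside it stands a 23.8 kcal/mol barrier in electronic energy above the complex of the two partners at B3LYP-D3(BJ)/def2-SVP in the gas phase. The blind forecast of 24.0 kcal/mol for the barrier in electronic energy above the complex of the two partners at B3LYP-D3(BJ)/def2-SVP in the gas phase was 0.2 kcal/mol too high, which counts as a hit.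

I return to C9-C4 and C8-C7 once more. Further along, at 96% of the stretch of the path in which the bonds change the electronic energy at B3LYP-D3(BJ)/def2-SVP in the gas phase is 18.7 kcal/mol below the complex of the two partners, with C9-C4 at 1.68 Å (bond order 0.90), C8-C7 at 1.63 Å (0.92).

At 96% of that stretch the path is not yet at its end: the energy there lies 14.5 kcal/mol above the minimum at the product end of the path. The calculation finds a -33.2 kcal/mol reaction energy in electronic energy between the minima at the two ends of the path at B3LYP-D3(BJ)/def2-SVP in the gas phase.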